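`C1[CH:4]=[CH:6][CH:3]=[CH:2]1.CO/[CH:7]=[CH:9]/C#N`

Look at the bonds before anything else. C4-C7 forms and C2-C9 forms; these are the two new bonds between the ring `C1[CH:4]=[CH:6][CH:3]=[CH:2]1` and the alkene `CO/[CH:7]=[CH:9]/C#N`. Inside the five-membered ring, C4-C6 drops to a single bond and C3-C2 drops to a single bond, while C6-C3 rises to a double bond. In the alkene, C7-C9 drops to a single bond. C7 carries the methoxy group and C9 the cyano group. The reacting atoms form a ring of six atoms at the exo saddle point, and the product is `CO[C@@H]1[C@@H](C#N)[C@@H]2C=C[C@H]1C2`.

How high is the barrier? And does that question have one answer? You need a convention before you can quote anything: what follows is electronic energy at ωB97M-V/def2-TZVP on geometries from B3LYP-D3(BJ)/def2-SVP in the gas phase wherever nothing else is named, with each barrier counted from the separated molecules. On those terms the computed saddle point stands for a 22.0 kcal/mol barrier in electronic energy above the separated molecules at ωB97M-V/def2-TZVP//B3LYP-D3(BJ)/def2-SVP in the gas phase.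

Now change the kind of energy, one at a time. With the vibrations at rest counted in, you get a 23.7 kcal/mol barrier in electronic energy with zero-point energy above the separated molecules at ωB97M-V/def2-TZVP//B3LYP-D3(BJ)/def2-SVP in the gas phase. What is the enthalpy of activation? It is the difference in heat content, thermal terms included, between the saddle point and the starting molecules. Here that means a 22.9 kcal/mol barrier in enthalpy above the separated molecules at ωB97M-V/def2-TZVP//B3LYP-D3(BJ)/def2-SVP in the gas phase. What does the free energy do? Going from electronic energy to free energy (harmonic, 1 atm) at B3LYP-D3(BJ)/def2-SVP in the gas phase raises the barrier, counted from the separated molecules, by 14.4 kcal/mol. The result you quote is a 36.4 kcal/mol barrier in free energy (harmonic, 1 atm) above the separated molecules at ωB97M-V/def2-TZVP//B3LYP-D3(BJ)/def2-SVP in the gas phase. Treat the low modes the other way and you find a 36.6 kcal/mol barrier in free energy (low modes after Grimme, 1 atm) above the separated molecules at ωB97M-V/def2-TZVP//B3LYP-D3(BJ)/def2-SVP in the gas phase.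

Next, hold the geometries and swap the level. Side by side, with the saddle point and the minima on both sides kept as optimised at B3LYP-D3(BJ)/def2-SVP, the barrier in electronic energy above the separated molecules in the gas phase comes to 17.3 kcal/mol at B3LYP-D3(BJ)/def2-SVP, 16.2 kcal/mol at B3LYP-D3(BJ)/6-31G(d), 21.7 kcal/mol at M06-2X/def2-TZVP, 20.4 kcal/mol at ωB97X-D/def2-SVP and 22.0 kcal/mol at ωB97M-V/def2-TZVP. Taken singly, in electronic energy in the gas phase, the change from B3LYP-D3(BJ)/def2-SVP to B3LYP-D3(BJ)/6-31G(d)//B3LYP-D3(BJ)/def2-SVP lowers the barrier, counted from the separated molecules, by 1.1 kcal/mol. Then in electronic energy in the gas phase, the change from B3LYP-D3(BJ)/def2-SVP to ωB97X-D/def2-SVP//B3LYP-D3(BJ)/def2-SVP raises the barrier, counted from the separated molecules, by 3.1 kcal/mol. Likewise, in electronic energy in the gas phase, the change from B3LYP-D3(BJ)/def2-SVP to M06-2X/def2-TZVP//B3LYP-D3(BJ)/def2-SVP raises the barrier, counted from the separated molecules, by 4.4 kcal/mol.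

One choice remains, the standard state. With it changed, the same saddle point stands for a 34.7 kcal/mol barrier in free energy (low modes after Grimme, 1 M) above the separated molecules at ωB97M-V/def2-TZVP//B3LYP-D3(BJ)/def2-SVP in the gas phase.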